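Start with what the forecaster could see, and what stayed hidden. It had the two drawn structures, `CC(=O)C(N)=O` and `C[C-]=[O+]C(N)=O`, the list of bonds that change, and the question. It had no energy, no length and no bond order. Look at the labelled reaction with me: `C[C:6](=[O:4])[C:7](N)=O>>C[C-:6]=[O+:4][C:7](N)=O`. C6 is the ketone carbon and carries a methyl group. O4 is its oxygen. C7 is the carbon of the neighbouring amide group. C6-C7 breaks and O4-C7 forms, so C7 moves from carbon to oxygen. The product is drawn with a negative formal charge on C6 and a positive one on O4. How many reacting atoms are there? Three, and at the transition state they form a ring of three atoms.

How did the forecaster go on from there? The forecaster pictured the product as a carbene-like centre at C6. It reasoned that making such a species from a ketone would cost a great deal of energy, so the transition state should look like the product. The forecaster thought that C7 would bridge C6 and O4 on its way across. The amino group on C7 was expected to soften the positive charge building up there. The forecaster argued that the old carbon-carbon bond and the ketone's carbonyl bonding would be given up, so the barrier should be large. For the geometry it expected C6-C7 to be stretched a long way, and it expected O4-C7 to be made in good part yet still longer than an ordinary single bond.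

Now the calculation, beginning with the geometry. Where does the breaking bond begin? The optimised structures have C6-C7 at 1.55 Å at the reactant end of the path, and the saddle point shows C6-C7 at 1.81 Å at the transition state. The forecast of 2.00 Å for C6-C7 is 0.19 Å longer than the calculated value. And the new bond? You find O4-C7 at 1.58 Å, on the way to O4-C7 at 1.46 Å at the product end of the path. For this contact, the blind forecast of 1.75 Å for O4-C7 at the transition state is 0.17 Å longer than the calculated value.

What does the climb cost? A word on conventions comes before the energy: the level is ωB97M-V/def2-TZVP//B3LYP-D3(BJ)/def2-SVP in the gas phase and the energies are given in electronic energy, unless something else is named; a barrier is counted from the minimum at the reactant end of the path. The computed path has a barrier of 78.0 kcal/mol in electronic energy above the minimum at the reactant end of the path at ωB97M-V/def2-TZVP//B3LYP-D3(BJ)/def2-SVP in the gas phase. The blind forecast of 62.0 kcal/mol for the barrier in electronic energy above the minimum at the reactant end of the path at ωB97M-V/def2-TZVP//B3LYP-D3(BJ)/def2-SVP in the gas phase lies 16.0 kcal/mol under the calculated value.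

How far have the bonds come at the top? You need one definition here: by bond order is meant the Wiberg bond order in the IAO basis, by charge the IAO charge, at B3LYP-D3(BJ)/def2-SVP. Bond by bond, O4-C7 has covered 67% of the way to its product bond order at the transition state, and C6-C7 has covered 51% of the way to its product bond order. Seen over both, on average the two forming and breaking bonds stand at 59% of their change in bond order. As to the place of the saddle point along the path, the blind forecast that the transition state would be late does not hold: this is a central transition state.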